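Which bonds between which atoms are made and lost in `C[C:2]#[CH:8].CC[S:1][OH:7]>>CC[S@:1]([C:2](C)=[CH2:8])=[O:7]`, and what sits at the reacting atoms?

As drawn, from left to right, this step is a syn addition of a sulfenic acid to an alkyne over five centres, giving the vinyl sulfoxide.

A methyl group sits on C2 of the alkyne, and a hydrogen sits on C8, the terminal carbon of propyne. An ethyl group sits on S1 of the other reactant, ethanesulfenic acid, where S1 also carries O7 and O7 carries H7. The one molecule on the product side is a sulfoxide, with S1 a stereocentre as drawn, bearing the ethyl group, O7 and C2. Its C2 bears the methyl group and C8, and C8 is a methylene end with two hydrogens, one of them the former H7. New on the product side are C8-H7 and C2-S1, and O7-H7 is gone. C8-C2 is a triple bond in the reactant and a double bond in the product. The sulfur-oxygen bond is drawn single in the acid and double in the sulfoxide.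

The two levels differ in how the energy is computed, not in the structures: the geometries are those of B3LYP-D3(BJ)/def2-SVP; the energies are electronic, in the gas phase; by reaction energy is meant the difference between the separate, relaxed molecules of the two sides. This step's reaction energy is -19.1 kcal/mol at B3LYP/def2-SVP and -25.4 kcal/mol at B3LYP-D3(BJ)/def2-SVP: the reaction energy shifts by -6.3 kcal/mol. Within the class, over 339 counted steps, the median shift is -6.9 kcal/mol, with eight of ten between -9.5 kcal/mol and -5.3 kcal/mol; this step is among those counted and lies inside that span. On a further step of the class, take 6.9 kcal/mol off the value at B3LYP/def2-SVP, and the result estimates that step's reaction energy at B3LYP-D3(BJ)/def2-SVP, usually to within 2.6 kcal/mol, as far as that span reaches from the median; the margin is on the shift between the two levels alone, not on how accurate either level is. Applied to this step, the rule turns -19.1 kcal/mol into -26.0 kcal/mol (less 6.9 kcal/mol); the calculation at B3LYP-D3(BJ)/def2-SVP has -25.4 kcal/mol, a gap of 0.6 kcal/mol, inside the margin; taken over unchanged, the value at B3LYP/def2-SVP would lie 6.3 kcal/mol from the one at B3LYP-D3(BJ)/def2-SVP.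

How often such an estimate holds was counted on some computed cases of the class; for further cases it may hold less often.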